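Look at the two molecules on the board, `CC(C)(C)[C:5](=[O:2])[SiH3:7]` and `[O:2]=[C:5]([SiH3:7])c1ccc(Cl)cc1`. In each, C5 has a double bond to O2, a single bond to the silyl silicon Si7, and one other group. That other group is the whole difference: tert-butyl in one member, 4-chlorophenyl in the other. So the change sits on an atom that loses a bond. What has to happen in the step? Here it is for the first member: `CC(C)(C)[C:5](=[O:2])[SiH3:7]>>CC(C)(C)[C:5][O:2][SiH3:7]`. Si7-O2 forms and Si7-C5 breaks, and C5 ends up with two neighbours.

What would you expect from the structures alone? The forecaster pictured C5 turning carbene-like and electron-deficient at the saddle point, with an empty orbital developing there. It reasoned that the barrier should depend mainly on how well the group on C5 supports that carbon. The forecaster expected the 4-chlorophenyl ring to donate pi density into the empty orbital. The forecaster thought the tert-butyl group would offer weaker stabilization. The ring should already delocalize the reactant carbonyl somewhat, and that would offset part of its benefit. The forecaster concluded that the 4-chlorophenyl member would have the lower barrier, and it guessed a size for the gap.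

What follows is electronic energy at ωB97M-V/def2-TZVP on geometries from B3LYP-D3(BJ)/def2-SVP in the gas phase wherever nothing else is named, with each barrier counted from the reactant at its lowest located minimum. On the order of the two members, the blind forecast that the 4-chlorophenyl member would have the lower barrier holds: the barrier in electronic energy above the reactant at its lowest located minimum at ωB97M-V/def2-TZVP//B3LYP-D3(BJ)/def2-SVP in the gas phase for the 4-chlorophenyl member, 28.2 kcal/mol, is lower than that for the tert-butyl member, 30.2 kcal/mol. As for the size of the gap, the blind forecast of 4.0 kcal/mol for the gap by which the 4-chlorophenyl member would lie below the other, both barriers taken in electronic energy above the reactant at its lowest located minimum at ωB97M-V/def2-TZVP//B3LYP-D3(BJ)/def2-SVP in the gas phase, came out 2.0 kcal/mol too large, which counts as a hit. Going from the tert-butyl group to the 4-chlorophenyl group on C5, the barrier in electronic energy above the reactant at its lowest located minimum at ωB97M-V/def2-TZVP//B3LYP-D3(BJ)/def2-SVP in the gas phase of the 4-chlorophenyl member lies 2.0 kcal/mol below that of the tert-butyl member.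

Now, what do the two saddle points look like? Bond orders are Wiberg bond orders in the IAO basis, at B3LYP-D3(BJ)/def2-SVP. The group you changed stands on C5. The bond to ask about is Si7-C5. Si7-C5 at the transition state of the 4-chlorophenyl member, 2.05 Å, is shorter than that bond at the transition state of the tert-butyl member, 2.10 Å. And what about Si7-O2, and how evenly do the two bonds change? The two members are about the same in the Si7-O2 distance and the synchronicity, all at the transition state.

How far have the bonds come overall? The mean share of their change in bond order that the two forming and breaking bonds have made at the transition state of the 4-chlorophenyl member, 58%, is smaller than that at the transition state of the tert-butyl member, 64%. Where does that place each saddle point on the path? The transition state of the tert-butyl member is late, and the transition state of the 4-chlorophenyl member is central.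

Where does the step end? The reaction energy in electronic energy between the separate, relaxed molecules of the two sides at ωB97M-V/def2-TZVP//B3LYP-D3(BJ)/def2-SVP in the gas phase for the 4-chlorophenyl member, 25.9 kcal/mol, is lower than that for the tert-butyl member, 28.9 kcal/mol.

Finally, take one more look at the two barriers, with the method that supplied the geometries: the barrier in electronic energy above the reactant at its lowest located minimum at B3LYP-D3(BJ)/def2-SVP in the gas phase for the 4-chlorophenyl member, 34.9 kcal/mol, is lower than that for the tert-butyl member, 37.7 kcal/mol.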